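For the step `C([CH:1]=[CH2:7])N(C(Nc1ccc(cc1)[N+]([O-])=O)=O)c1ccnc[c:8]1>>n1ccc2[c:8]([C@H:1](CN2C(=O)Nc2ccc([N+]([O-])=O)cc2)[CH2:7])c1`, which bonds change, what does the transition state look like, and how high does the barrier lie?

C1-C8 has to form, and no bond is drawn as breaking. C7-C1, a double bond in the reactant, turns into a single bond in the product. The step is an attack of an aryl radical on an allyl group that makes a five-membered ring.

C8 is the pyridine ring carbon that carries the radical in the reactant, and it stands next to the ring carbon bearing the allyl-substituted nitrogen of the urea. That nitrogen holds the allyl group through its methylene carbon, which is bonded to C1. C7 is the terminal carbon of the allyl group. The radical centre of the product is C7, outside the new ring. The other urea nitrogen carries a nitrophenyl group. The new five-membered ring of the product is fused to the pyridine ring.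

What separates C1 from C8 at the saddle, and how far has C7-C1 stretched there? In the reactant the two alkene carbons show C7-C1 measuring 1.32 Å in the path's first minimum. The transition state has C7-C1 at 1.34 Å in the transition state and a C1-C8 distance of 2.31 Å in the transition structure. The product has C1-C8 of length 1.51 Å at the product end of the path and a C7-C1 distance of 1.48 Å at the path's product end.

How high does the barrier lie, and where does the step come out? For the energies below, barriers start from the minimum on the reactant side, in gas-phase electronic energy. Behind structures and energies stands a neural network potential, OrbMol v2. The computation gives a barrier of 1.8 kcal/mol. The step as a whole carries a -35.9 kcal/mol reaction energy between the path's two minima. The path was followed from one initial conformer. The potential imitates ωB97M-V/def2-TZVPD.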